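`N[O:3][CH3:9].C[C:8](C)=[NH:5]`

On the oxygen O3 of methoxyamine, `[CH3:9][O:3]N`, sit an amino group and the methyl carbon C9, which carries three hydrogens. On the carbon C8 of acetone imine, `C[C:8](C)=[NH:5]`, sit two methyl groups, and C8 is double-bonded to N5, which bears one hydrogen. Neither molecule carries a formal charge as drawn. The reaction as drawn is `N[O:3][CH3:9].C[C:8](C)=[NH:5]>>C[C:8](C)([NH:5][CH3:9])[O:3]N`. The bonds that change in this step: a carbon-nitrogen bond forms, a carbon-oxygen bond forms, a carbon-oxygen bond breaks and a carbon-nitrogen double bond becomes a single bond; the members of its class, steps that start from two molecules, drawn from a public data set and recomputed here, share this pattern. Of a structure only the changing bonds, and which of them have an atom in common, decide on membership; 10 non-hydrogen atoms is the largest member's size. The carbon-nitrogen bond that forms is C9-N5, between the methyl carbon of methoxyamine and the imine nitrogen. The carbon-oxygen bond that forms is O3-C8, between the oxygen of methoxyamine and the imine carbon. The bond that breaks is C9-O3, which links the methyl carbon to that same oxygen, and C8-N5 drops to a single bond. Each of these four bonds joins two of the atoms C9, O3, C8 and N5, and at the saddle point these reacting atoms form a ring of four atoms. In the product, C8 bears O3 and N5 alongside its two methyl groups, N5 bears C9 and one hydrogen, and O3 bears C8 and the amino group. In this class two molecules meet at the saddle point; level, geometries and harmonic frequencies: B3LYP-D3(BJ)/def2-SVP; ideal gases, 298.15 K, 1 atm each; barriers count from the separated molecules. A free energy of activation holds more than the electronic barrier: the changes in zero-point energy and thermal enthalpy, and the entropy change times minus the temperature. This step's barrier is 64.7 kcal/mol in electronic energy and 76.3 kcal/mol in free energy: a correction of +11.6 kcal/mol. +12.6 kcal/mol is the entropy term by itself: where two molecules moved and turned freely, one unit does so at the saddle point, and the rest has become vibration. 65 steps of the class are counted: their median correction is +12.3 kcal/mol, and four of five run from +10.7 kcal/mol to +14.0 kcal/mol; this step's correction lies inside that range. For a further step of the class: its electronic barrier plus 12.3 kcal/mol, margin 1.7 kcal/mol: enough in at least four of five counted steps. Checked on this step itself: 77.0 kcal/mol from the rule, 76.3 kcal/mol from the calculation, a distance of 0.7 kcal/mol, inside the margin. B3LYP-D3(BJ)/def2-SVP puts this step's electronic barrier too low: on the same geometries ωB97M-V/def2-TZVP gives 73.2 kcal/mol.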